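At the reactant end of the path stand two molecules: the nitrile sulfide `FC(F)C#[N+][S-]` and the ketone `O=C1CCCC1`. The step as drawn, with labels on the reacting atoms, is `FC(F)[C:6]#[N+:4][S-:1].C1CC[C:3](=[O:9])C1>>FC(F)[C:6]1=[N:4][S:1][C:3]2(CCCC2)[O:9]1`. The step drawn here, read from left to right, is a 1,3-dipolar cycloaddition of a nitrile sulfide to a carbonyl group.

The nitrile sulfide is a chain of three heavy atoms with a group at one end. C6 carries the difluoromethyl group and is triple-bonded to N4. N4 bears a positive formal charge and is joined to S1, which bears a negative formal charge. The ketone is a ring of five carbon atoms. C3 is the ring atom that is double-bonded to O9, and the four methylene groups of the ring stand apart from the bonds that change in the drawing.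

Comparing the two sides of the drawing shows what has to happen. Two bonds form, C6-O9 and S1-C3. O9-C3 drops to a single bond. C6-N4, drawn triple on the left, is drawn double on the right. The atoms C6, N4, S1, C3 and O9 close a new five-membered ring, and C3 is shared between this ring and the ring of the ketone. O9 now links C3 to C6, and S1 links C3 to N4. The structure on the right carries no formal charges.

Numbers now enter the account. In what comes, energies are given in electronic energy at B3LYP-D3(BJ)/def2-SVP in the gas phase, unless something else is named, and a barrier is counted from the complex of the two partners. Throughout, bond orders are Wiberg bond orders in the IAO basis and charges are IAO charges.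

Where do the atoms of C6-O9 and S1-C3 stand near the reactant end? In the calculation, at 1% of the stretch of the path in which the bonds change the electronic energy at B3LYP-D3(BJ)/def2-SVP in the gas phase is 6.5 kcal/mol above the complex of the two partners, with C6-O9 at 2.35 Å (bond order 0.05), S1-C3 at 3.06 Å (0.06).

The path runs in one stage. Where does the transition state lie? As computed, the transition state comes at 40% of the stretch of the path in which the bonds change.

How high is the barrier at that point? The calculation finds a 16.0 kcal/mol barrier in electronic energy above the complex of the two partners at B3LYP-D3(BJ)/def2-SVP in the gas phase. Right beside it stands a 15.7 kcal/mol barrier in electronic energy above the complex of the two partners at ωB97M-V/def2-TZVP//B3LYP-D3(BJ)/def2-SVP in the gas phase.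

Measured by bond order, how far along is the transition state? Here, the two forming bonds have made 34% of their change in bond order at the transition state, on average: by that measure (under 40% early, over 60% late) it is early; where it lies on the way, in per cent of the stretch, is another measure.

What do C6-O9 and S1-C3 look like at that point? The optimised path has it that at 40% of the stretch of the path in which the bonds change the electronic energy at B3LYP-D3(BJ)/def2-SVP in the gas phase is 16.0 kcal/mol above the complex of the two partners, with C6-O9 at 1.86 Å (bond order 0.37), S1-C3 at 2.73 Å (0.29).

On this path, the point at 40% of that stretch is not the path's end: its energy stands 36.6 kcal/mol above the minimum at the product end of the path. The calculation gives a reaction energy in electronic energy between the minima at the two ends of the path at B3LYP-D3(BJ)/def2-SVP in the gas phase that comes to -20.6 kcal/mol. With the geometries unchanged, a better level, ωB97M-V/def2-TZVP, gives this step a reaction energy of -31.9 kcal/mol.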